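`C/[N+:1]([CH2-:5])=[CH:3]/c1ccc([N+](=O)[O-])cc1.Br[C:6]#[CH:9]>>C[N:1]1[CH2:5][C:6](Br)=[CH:9][C@@H:3]1c1ccc([N+](=O)[O-])cc1`

`C/[N+:1]([CH2-:5])=[CH:3]/c1ccc([N+](=O)[O-])cc1.C[C:6]#[CH:9]>>C[N:1]1[CH2:5][C:6](C)=[CH:9][C@H:3]1c1ccc([N+](=O)[O-])cc1`

Taken from left to right as drawn, each of the two reactions is a 1,3-dipolar cycloaddition of an azomethine ylide to an alkyne.

A single group separates the two reactions: on C6 the bromo member carries a bromine atom where the methyl member carries a methyl group. The left-hand side of each reaction holds two molecules. One is the azomethine ylide, drawn alike in both members: N1 bears a methyl group, the methylene carbon C5 and a double bond to C3, with the formal positive charge on N1 and the formal negative charge on C5, and C3 carries a para-nitrophenyl group. The other is the alkyne, in which the triple bond C9-C6 joins C9, which bears a hydrogen, to C6. The right-hand side of each reaction holds one molecule with a five-membered ring. In both members, C3-C9 and C5-C6 are the new bonds, and C9-C6 drops to a double bond. The carbon-nitrogen double bond of the ylide is a single bond in the ring, and both formal charges are gone. No pair of atoms bonded on the left-hand side is unbonded on the right. The changed group sits directly on C6, an atom whose bonds change, as it is an end of both C5-C6 and C9-C6. On the left-hand side the group is bonded to the alkyne carbon C6; on the right-hand side it is bonded to the same atom, now a ring carbon of the double bond.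

What is compared throughout is the electronic reaction energy in the gas phase; structures are not part of the comparison: reactants and products are those optimised at B3LYP-D3(BJ)/def2-SVP for both levels; a reaction energy is, for both members, the difference between the separate, relaxed molecules of the two sides, left-hand side subtracted from right-hand side; which member has the lower, that is the more negative, reaction energy is said only for differences above 1.0 kcal/mol.

At B3LYP-D3(BJ)/def2-SVP the bromo member shows a reaction energy of -84.5 kcal/mol, the methyl member one of -77.0 kcal/mol; the bromo member's reaction energy is the lower of the two, by 7.5 kcal/mol.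

The bromo member's reaction energy at B3LYP-D3(BJ)/def2-TZVP amounts to -77.8 kcal/mol, the methyl member's to -69.6 kcal/mol: the bromo member is lower in reaction energy by 8.2 kcal/mol.

The methyl member's reaction energy less the bromo member's equals the energy of an exchange on paper, in which the methyl member's reaction runs forwards and the bromo member's backwards.

Putting B3LYP-D3(BJ)/def2-TZVP in place of B3LYP-D3(BJ)/def2-SVP shifts the bromo member's reaction energy by +6.7 kcal/mol and the methyl member's by +7.4 kcal/mol; the difference was +7.5 kcal/mol and becomes +8.2 kcal/mol: a change of 0.7 kcal/mol.

In this class, where 876 pairs of 582 reactions are counted, the median sizes are 7.4 kcal/mol for the shift of a reaction energy and 0.4 kcal/mol for the change of a difference; in eight pairs out of ten the change stays at 0.9 kcal/mol or less; a lower member can be named at B3LYP-D3(BJ)/def2-SVP in 763 pairs: at B3LYP-D3(BJ)/def2-TZVP the same member is lower in 738, the other in none, and the call is too close in 25; the pairs counted for the class include this pair.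

Looking ahead to the next pair of this class, carry the difference at B3LYP-D3(BJ)/def2-SVP over unchanged; eight times out of ten the difference at B3LYP-D3(BJ)/def2-TZVP lies within 0.9 kcal/mol of that; the ranking is kept in 738 of 763 ranked pairs; one reaction energy alone shifts by 7.4 kcal/mol in the median, at least double the 0.4 kcal/mol of a difference; whether either level is right in itself, these counts do not say.

The rule, applied to this pair, misses by 0.7 kcal/mol, within the 0.9 kcal/mol allowed; the ranking is the same both times: the bromo member lies lower at B3LYP-D3(BJ)/def2-SVP and at B3LYP-D3(BJ)/def2-TZVP.

How often such an estimate holds was counted on some computed cases of the class; for further cases it may hold less often.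

With the geometries unchanged, a better level, ωB97M-V/def2-TZVP, gives reaction energies of -90.2 kcal/mol for the bromo member and -82.5 kcal/mol for the methyl member.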